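Trust nothing that cannot be read off the drawing. At the reactant end of the path lie two molecules, and the drawing runs: `[CH2:9]=[N+:8]=[N-:1].COC(=O)[CH:5]=[C:4](C)C>>COC(=O)[C@@H:5]1[CH2:9][N:8]=[N:1][C:4]1(C)C`. The step drawn here, read from left to right, is a 1,3-dipolar cycloaddition of a diazo compound to an alkene.

Start with the three-atom chain. C9 carries two hydrogens and is doubly bonded to N8, which bears a formal positive charge. N8 is doubly bonded to N1, which bears a formal negative charge. Now the other molecule. C5 carries one hydrogen and the ester group, C4 carries two methyl groups, and C5 and C4 share a double bond. On the right of the arrow these atoms stand in a ring of five: C5, C9, N8, N1, C4, in that order around it.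

Check the count. One molecule supplies C9, N8 and N1, the other supplies C5 and C4, and that makes the five ring atoms. Check the hydrogens too: C5 keeps its one hydrogen, C9 keeps its two, and C4 carries none. Two bonds form: C9-C5 and N1-C4. C9-N8 drops to a single bond. C5-C4 drops to a single bond. The drawing has N8 and N1 doubly bonded on both sides of the arrow.

A drawing gives connections only; distances and energies have to come from the calculation, and its terms need stating. Energies are given in electronic energy at B3LYP-D3(BJ)/def2-SVP in the gas phase, unless something else is named, and a barrier is counted from the complex of the two partners. Bond orders are Wiberg bond orders in the IAO basis.

How far apart do C9 and C5 stand, and N1 and C4? At 3% of the stretch of the path in which the bonds change the electronic energy at B3LYP-D3(BJ)/def2-SVP in the gas phase is 9.6 kcal/mol above the complex of the two partners, with C9-C5 at 2.70 Å (bond order 0.05), N1-C4 at 2.54 Å (0.06).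

Where does the transition state lie? The transition state comes at 41% of the stretch of the path in which the bonds change. Judged by how far the bond changes have come, the transition state is early. At that place, C9-C5 and N1-C4 are again the bonds to read, and the calculation has it that at 41% of the stretch of the path in which the bonds change the electronic energy at B3LYP-D3(BJ)/def2-SVP in the gas phase is 19.7 kcal/mol above the complex of the two partners, with C9-C5 at 2.26 Å (bond order 0.33), N1-C4 at 2.18 Å (0.33). The point at 41% of that stretch is not the path's end: its energy stands 44.9 kcal/mol above the minimum at the product end of the path. The calculation gives a reaction energy of -25.2 kcal/mol in electronic energy between the minima at the two ends of the path at B3LYP-D3(BJ)/def2-SVP in the gas phase.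

How high, then, is the climb from the complex to the transition state? The climb comes out as a barrier in electronic energy above the complex of the two partners at B3LYP-D3(BJ)/def2-SVP in the gas phase that comes to 19.7 kcal/mol. Beside it stands a barrier in electronic energy above the complex of the two partners at ωB97M-V/def2-TZVP//B3LYP-D3(BJ)/def2-SVP in the gas phase that comes to 20.9 kcal/mol.

Do C9-C5 and N1-C4 change together, or does one of them lead? Along the path C9-C5 and N1-C4 change together. How far along the stretch does C9-C5 reach its midpoint, and N1-C4? C9-C5 is half changed at 52% of the stretch of the path in which the bonds change, and N1-C4 is half changed at 52% of that stretch. Along the path the bonds change in one stage. This step's reaction energy is better taken from ωB97M-V/def2-TZVP, which on the same geometries gives -33.8 kcal/mol.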